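Bonds to make and break in `C[C@:5]1([CH:3]=O)[CH:1]=[CH:9][CH:7]=[C:4]1C1CC1>>C[C:5]1=[C:4](C2CC2)[CH:7]=[CH:9][C@@H:1]1[CH:3]=O`: C3-C1 forms, C3-C5 breaks. The step drawn here, read from left to right, is a [1,5]-sigmatropic shift of an acyl group around a cyclopentadiene ring.

Start with the reactant. Its ring has five carbons, joined in the order C5, C1, C9, C7, C4 and closed by the bond from C4 back to C5. C5 is the one saturated ring atom. It carries a methyl group and the formyl group, whose carbon is C3, and with four different groups on it, C5 is a stereocentre as drawn. The ring double bonds are C1-C9 and C7-C4, and C9-C7 is the single bond between them. C1, C9 and C7 each carry one hydrogen. C4 carries the cyclopropyl group.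

C5 has two ring neighbours, then: C1 with its hydrogen, and C4 with its cyclopropyl group. The formyl group ends up on C1, the neighbour with the hydrogen. C3 keeps its oxygen and its own hydrogen in the same step, and the cyclopropyl ring stays whole on C4.

Four ring bonds change order as well. C5-C4 rises to a double bond and C9-C7 rises to a double bond, while C1-C9 drops to a single bond and C7-C4 drops to a single bond.

One molecule goes in and one isomer comes out. In the product, C1 is the saturated ring atom and the new stereocentre as drawn, bearing its hydrogen and the formyl group, and C5 bears the methyl group as its one substituent.

Barriers from the reactant at its lowest located minimum, in electronic energy, in the gas phase, on geometries optimised at B3LYP-D3(BJ)/def2-SVP. The barrier of this step: 14.4 kcal/mol at B3LYP-D3(BJ)/def2-SVP; 15.5 kcal/mol at ωB97M-V/def2-TZVP; the move, +1.1 kcal/mol. Eight of ten of the 136 steps of its class computed alike show a move between 0.0 kcal/mol and +3.3 kcal/mol, with a median of +2.2 kcal/mol: this step lies inside that span. The barrier at B3LYP-D3(BJ)/def2-SVP with the class's median added came within 2.2 kcal/mol of the barrier at ωB97M-V/def2-TZVP in eight of ten or more of these steps: allow for as much on a next step of the class. This step's own sum, 16.6 kcal/mol, misses its barrier at ωB97M-V/def2-TZVP by 1.1 kcal/mol: within the allowance; without the median added the miss is 1.1 kcal/mol; this step is itself among the 136 steps counted.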